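`Fc1c(F)c(F)c([C@@H:2]2[CH:8]=[CH:6][CH2:4][N:3]=[N:9]2)c(F)c1F>>Fc1c(F)c(F)c(/[CH:2]=[CH:8]\[CH:6]=[CH2:4])c(F)c1F.[N:3]#[N:9]`

`C[C@H:2]1[CH:8]=[CH:6][CH2:4][N:3]=[N:9]1>>C/[CH:2]=[CH:8]\[CH:6]=[CH2:4].[N:3]#[N:9]`

The two reactions shown share their class: either one, taken from left to right as drawn, is a retro-Diels-Alder loss of dinitrogen from a 3,6-dihydropyridazine to a diene.

The single change between the two structures is the group on C2: a pentafluorophenyl ring in the pentafluorophenyl member, a methyl group in the methyl member. On the left-hand side of each reaction stands one molecule, a six-membered ring of four carbons and two nitrogens. Read round the ring, its atoms are C2, C8, C6, C4, N3 and N9, with N9 joined to C2. On the right-hand side stand two molecules: an open-chain diene with the carbon chain C2, C8, C6, C4, and dinitrogen, made of N3 and N9. The bond changes are the same for both members. C2-N9 and C4-N3 break, and the ring is gone. C2-C8 and C6-C4 rise to double bonds. C8-C6 drops to a single bond. N3-N9 rises to a triple bond. The changed group sits directly on C2, one of the atoms whose bonds change. On the left-hand side, C2 is the ring carbon bonded to N9; on the right-hand side, it is one end of the diene. C4, the other carbon whose bond to nitrogen breaks, carries no such group and forms the opposite end of the diene.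

The level B3LYP-D3(BJ)/def2-SVP and electronic energy are common to the four reaction energies; right-hand side less left-hand side, taken between the separate, relaxed molecules of the two sides: that is either member's reaction energy; the four numbers rest on the structures optimised in the gas phase; which member has the lower, that is the more negative, reaction energy is said only for differences above 1.0 kcal/mol.

Taken in the gas phase, the reaction energy is -35.8 kcal/mol in the pentafluorophenyl member's case and -33.0 kcal/mol in the methyl member's; the difference comes to 2.8 kcal/mol, and the lower value belongs to the pentafluorophenyl member.

The pentafluorophenyl member has a reaction energy of -33.0 kcal/mol in a conductor-like polarizable continuum model of acetonitrile, the methyl member one of -29.7 kcal/mol: the pentafluorophenyl member is lower in reaction energy by 3.3 kcal/mol.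

On paper, the methyl member's reaction forwards and the pentafluorophenyl member's backwards add up to an exchange, whose energy is the methyl member's reaction energy less the pentafluorophenyl member's.

Between the gas phase and the conductor-like model of acetonitrile the shifts in reaction energy are +2.8 kcal/mol for the pentafluorophenyl member, +3.3 kcal/mol for the methyl member; the difference between the two changes by 0.5 kcal/mol, from +2.8 kcal/mol to +3.3 kcal/mol.

Within the class (315 counted pairs from 253 reactions), this change of medium shifts a reaction energy by 3.2 kcal/mol and the difference within a pair by 0.4 kcal/mol, median sizes; in eight pairs out of ten the difference changes by at most 0.8 kcal/mol; a lower member is named in the gas phase in 240 pairs; in the conductor-like model of acetonitrile that member stays lower in 221, gives way in 1, and the call is too close in 18; that count includes this pair.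

If the pair is a new one of this class, the difference in the conductor-like model of acetonitrile can be put equal to the one in the gas phase, a rule that is off by 0.8 kcal/mol or less eight times out of ten; the lower member stays the lower in 221 of 240 pairs that can be ranked; single reaction energies are shifted at least twice as much, 3.2 kcal/mol against 0.4 kcal/mol in the median; whether the continuum model is right in itself, these counts do not say.

In this pair the difference changes by 0.5 kcal/mol, within the rule's 0.8 kcal/mol; the pentafluorophenyl member stays the lower member, in the gas phase and in the conductor-like model of acetonitrile.

How often such an estimate holds was counted on some computed cases of the class; for further cases it may hold less often.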